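Let us begin with what the forecaster could see: two structures, the bonds that change, the level, the medium and what was asked. It saw no number of the calculation, so no energy, no length and no charge. We put the same drawing on the board: `C[C@H:6](c1ncco1)[OH:1].COC[N:3]=[CH2:2]>>C[C:6](c1ncco1)=[O:1].COC[NH:3][CH3:2]`. As drawn, from left to right, this step is an uncatalysed transfer of two hydrogens from an alcohol to an imine. Partner A is `C[C@@H:6]([OH:1])c1ncco1`, which bears O1, H6, C6 and H1, and partner B is `[CH2:2]=[N:3]COC`, which bears C2 and N3.

Let us read the drawing slowly. In partner A, C6 is bonded to O1, to H6, to a methyl group and to a five-membered ring that holds one nitrogen and one oxygen. O1 carries H1. Partner B is a short molecule: C2 is a methylene end, double bonded to N3, and N3 carries the methoxymethyl group. Across the arrow, H6 leaves C6 for C2, and H1 leaves O1 for N3. Two bonds break, H6-C6 and O1-H1, and two form, H6-C2 and H1-N3. On the product side, C6-O1 rises to a double bond and C2-N3 drops to a single bond.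

Now the reasoning from those structures alone. The forecaster pictured H6 moving as a hydride to C2 and H1 moving as a proton to N3. It thought the two hydrogens should move in one event through a cyclic transition state. The forecaster reasoned that nitrogen would be more basic than the carbonyl oxygen, and that the proton transfer should run somewhat ahead of the hydride transfer. It expected O1-H1 to be noticeably stretched at the saddle point, and it expected H6-C6 to be well stretched too. The forecaster judged that coupled transfers of this sort should be fairly synchronous, and it expected a central transition state. The forecaster reasoned that an uncatalysed hydride transfer of this sort should require a climb, and it guessed a figure above the complex of the two partners.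

We turn to the calculation, and to the bonds that break, one at a time. The optimised structures have H6-C6 at 1.11 Å at the reactant end of the path and H6-C6 at 1.26 Å at the transition state. The forecast of 1.32 Å for H6-C6 was 0.06 Å too long, which counts as a hit. The oxygen end comes next, where the path has O1-H1 at 0.98 Å at the reactant end of the path and O1-H1 at 1.31 Å at the transition state. As for that bond, the forecast of 1.20 Å for O1-H1 was 0.11 Å too short.

What about the atoms that receive the hydrogens? The saddle point holds H6-C2 at 1.55 Å and H1-N3 at 1.18 Å. The path ends with H6-C2 at 1.11 Å at the product end of the path and H1-N3 at 1.02 Å.

Let us look at the motion through the saddle point, which has a single imaginary frequency of 1161i cm-1. Of the stretching of the four forming and breaking bonds in the imaginary mode, O1-H1 makes up 40%. The path runs in one stage.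

How far has each bond come at that point? By bond order is meant the Wiberg bond order in the IAO basis, by charge the IAO charge, at B3LYP-D3(BJ)/def2-SVP. Take the two bonds that break: the bond order of H6-C6 at the transition state, 0.60, is larger than that of O1-H1, 0.34. Take the two bonds that form: the bond order of H1-N3 at the transition state, 0.55, is larger than that of H6-C2, 0.31. On the breaking side, H6-C6 stands at 35% of its change in bond order at the transition state, and O1-H1 stands at 57% of its change in bond order. On the forming side, H6-C2 stands at 33% of its change in bond order, and H1-N3 stands at 56% of its change in bond order. On average the four forming and breaking bonds stand at 45% of their change in bond order. The blind forecast that the transition state would be central holds: this is a central transition state.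

That leaves the energy, and we fix our convention on the board. The level is ωB97M-V/def2-TZVP//B3LYP-D3(BJ)/def2-SVP in the gas phase, the energies are given in electronic energy and a barrier is counted from the complex of the two partners, unless something else is named. Between the two ends, the calculation has a reaction energy that comes to -9.8 kcal/mol between the minima at the two ends of the path, in electronic energy at ωB97M-V/def2-TZVP//B3LYP-D3(BJ)/def2-SVP in the gas phase. What does the saddle point cost the two molecules, and what do they get back from each other? The 53.1 kcal/mol of electronic energy to distort partner A, the 11.2 kcal/mol of electronic energy to distort partner B and the electronic interaction energy of -47.5 kcal/mol between them add up to the barrier of 16.8 kcal/mol in electronic energy above the separated molecules at B3LYP-D3(BJ)/def2-SVP in the gas phase. Counted from the complex, the climb that concerns us is a barrier that comes to 35.2 kcal/mol above the complex of the two partners, in electronic energy at ωB97M-V/def2-TZVP//B3LYP-D3(BJ)/def2-SVP in the gas phase. The blind forecast of 34.0 kcal/mol for the barrier in electronic energy above the complex of the two partners at ωB97M-V/def2-TZVP//B3LYP-D3(BJ)/def2-SVP in the gas phase was 1.2 kcal/mol too low, which counts as a hit.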